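In `CC(=O)Oc1cc[c:2]([N:9]=[N+:8]=[N-:4])[n:5]c1>>CC(=O)Oc1cc[c:2]2[n:9][n:8][n:4][n:5]2c1` the one bond that has to be made is N5-N4, and no bond has to be broken outright. N5 is the nitrogen of the six-membered ring, N4 is the terminal nitrogen of the azide group, and the azide group stands on C2, the carbon right beside N5. The azide chain has three nitrogens, and N9 is the one tied to C2. C2-N9 and N8-N4 stay in place through the step, and they are among the bonds whose order changes: like N9-N8, they become aromatic in the drawn product.

What does the new bond close? Walk the chain from N5: to C2, to N9, to N8, to N4, and back to N5. That makes a ring of five atoms in the drawn product, and it shares C2 and N5 with the six-membered ring. The product has no azide group left, and its four nitrogens N5, N9, N8 and N4 all lie in the new ring.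

What becomes of the formal charges as drawn? The reactant carries a formal positive charge on N8 and a formal negative charge on N4. The product is drawn with no formal charge at all. N5 has two ring neighbours in the reactant and gains a third neighbour, N4, in the product.

Does anything else take part? The ester group stands on the ring carbon two bonds away from N5, and none of its bonds changes. One molecule goes in and one comes out, with the same atoms, and no hydrogen moves.

How high is the pass between the open azide and the fused ring?

No structure was relaxed in a solvent: each number there rests on single points at the gas-phase geometries and is set against the gas phase; energies are electronic, at B3LYP-D3(BJ)/def2-SVP, the barrier counted from the minimum at the reactant end of the path; 0.5 kcal/mol or less counts as about the same.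

The calculation finds a barrier of 20.6 kcal/mol in the gas phase for forming N5-N4.

In acetonitrile the conductor-like model lowers the barrier by 1.2 kcal/mol and SMD lowers it by 1.9 kcal/mol.

In toluene the conductor-like model lowers the barrier by 0.6 kcal/mol and SMD lowers it by 1.3 kcal/mol.

In the conductor-like model the barrier comes out 0.6 kcal/mol lower in acetonitrile than in toluene.

By charge is meant the IAO charge.

The labelled atoms are C2 of the six-membered ring, the ring nitrogen N5 and the three azide nitrogens N9, N8 and N4; at them N5-N4 forms, while C2-N9 and N8-N4 change their bond order.

At the transition state the labelled atoms bear 0.37 e less charge, signs aside, than at the reactant end of the path.

In every 100 steps computed alike whose labelled atoms bear over 0.10 e less charge, signs aside, at the transition state, acetonitrile in the conductor-like model lowers the barrier in 31, raises it in 33 and leaves it about the same in 36: this step belongs to the 31 with the lower barrier; in SMD acetonitrile lowers this step's barrier.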